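Here is the step, drawn in full: `COc1cc(OC)c2c(c1)O[C@H](Cc1ccccc1)[C:7]2=[O:1].[FeH2:6]<-1<-2(<-[NH:8](CC[P:4]2(C)C)CC[P]1(C)C)<-[C-]#[O+]>>COc1cc(OC)c2c(c1)O[C@H](Cc1ccccc1)[C@@H:7]2[O-:1].[FeH+:6]<-1<-2(<-[C-]#[O+])<-[NH:8](CC[P:4]1(C)C)CC[P]2(C)C`. Start at the two methoxy groups on the benzene ring and walk across to the fused five-membered ring, which holds a ring oxygen, a carbon bearing a benzyl group, and the ketone carbon C7 with O1 on it. Then hop over to the iron partner. The two molecules form one complex at the start. At the start Fe6 bears carbon monoxide and an amine pincer with two dimethylphosphino arms. Fe6 also carries H6a and H6b as hydrides, and H8 sits on the amine nitrogen N8, so those are the atoms to keep an eye on. What happens here is a hydride transfer from iron to a carbonyl carbon, which gives an ion pair. As the drawing has it, C7-H6a forms, and Fe6-H6a breaks. Behind both energies and geometries stands OrbMol v2, a neural network potential. All three points were computed with paired spins, as a singlet.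

The forecaster was given the structures, the type of step, the method and a remark on the start, but no number. The forecaster took H6a and H6b as hydrides that each weakened the other's hold on Fe6, leaving H6a unusually ready to go, and counted the electron-rich phosphine arms as further help, with the carbon monoxide only partly offsetting them. It judged that those small arms also left the way to H6a open. Against that, it saw the methoxy groups pushing electron density through the ring into C7-O1 and the benzyl-bearing neighbour adding some crowding at C7, and both were taken to push the barrier up somewhat. The decisive contact, in its view, was H8 on N8, which could polarise the carbonyl through a hydrogen bond to O1 and then anchor the growing alkoxide. Separating charge in the gas was costly, it reasoned, but a tight ion pair limited the cost, and the cationic iron looked comfortable with H6b and the donor arms. It therefore pictured a mildly uphill step, a barrier only moderately above the end, and a somewhat late saddle point with Fe6-H6a well stretched and C7-H6a still long.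

Time for the calculation. OrbMol v2 imitates ωB97M-V/def2-TZVPD, and a small network trained at that level on similar steps corrected its electronic energies. Zero-point energy is left out of the electronic energies, while a hydrogen moves in this step. The zero is the starting minimum, in gas-phase electronic energy. The computation returns a climb of 9.0 kcal/mol to the saddle point. Just one starting arrangement and conformer of the partners was followed. For the barrier the forecast was 12.5 kcal/mol, 3.5 kcal/mol too high. The end lies 7.4 kcal/mol above the start, and the guess for the end minus the start, 6.0 kcal/mol, ended up 1.4 kcal/mol too low. That leaves a return barrier of 1.6 kcal/mol. One barrier of the step, forward or back, is near the method's error.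

How far has H6a travelled on its way to C7? C7-H6a measures 1.56 Å at the saddle, and the guess for C7-H6a at the transition state, 1.58 Å, turned out 0.02 Å too long. Fe6-H6a is 1.62 Å in the transition structure, and on Fe6-H6a at the saddle the forecaster said 1.73 Å, which is 0.11 Å too long. What is H8 doing meanwhile? O1···H8 measures 1.93 Å at the saddle, while at the transition state N8-H8 stands at 1.03 Å. O1-C7 is 1.25 Å in the transition state. What about the rest of the iron's shell? Fe6-H6b reads 1.55 Å in the transition state, and Fe6-P4 is 2.19 Å at the saddle. Fe6-N8 is 2.07 Å at the saddle. H8 stays on N8, and at the end it holds O1 in an ion pair, and its own move was not followed. Where does H6a finish? At the end H6a still bridges to Fe6, though the drawing shows no bond. No bond lengths are given for the start and the end, as too few were checked. Only this step of the cycle was computed.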